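`FC(F)(F)[C:4]1=[CH:7][CH:6]=[CH:5][C@H:9]1[SiH3:1]`

I start with what is drawn. The ring has five carbons. The silyl group sits on C9, the saturated ring carbon, and C9 also keeps a hydrogen. C9 has two ring neighbours, C4 and C5. C4 carries the trifluoromethyl group and has no hydrogen. It is a double-bond carbon, joined that way to C7. The second ring double bond is C6-C5.

I write the step down: `FC(F)(F)[C:4]1=[CH:7][CH:6]=[CH:5][C@H:9]1[SiH3:1]>>FC(F)(F)[C@:4]1([SiH3:1])[CH:7]=[CH:6][CH:5]=[CH:9]1`

As drawn, from left to right, this step is a [1,5]-sigmatropic shift of a silyl group around a cyclopentadiene ring.

Now I go through the bonds one at a time. Si1-C9 breaks. Si1-C4 forms. C9-C5 rises to a double bond, and C7-C6 rises to a double bond. C4-C7 drops to a single bond, and C6-C5 drops to a single bond. So C4 ends up saturated, with silicon and the trifluoromethyl group on one carbon. C9 ends up with its hydrogen alone. I commit to that reading of the structures.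

How high should the barrier be? The forecaster reasoned that the trifluoromethyl group would pull density away from C4. It reasoned that the forming bond would be long and weak at the saddle point. The barrier should therefore lie above that of the parent shift.

And the two sides? The forecaster reasoned that silicon would sit on a saturated ring carbon in both, so that term would cancel. It expected a cost when C4 turned from a diene carbon into a quaternary carbon beside the silyl group. The product should then lie uphill of the reactant.

Now I need numbers. The level is ωB97M-V/def2-TZVP//B3LYP-D3(BJ)/def2-SVP in the gas phase and the energies are given in electronic energy, unless something else is named; a barrier is counted from the reactant at its lowest located minimum.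

The calculation finds a barrier in electronic energy above the reactant at its lowest located minimum at ωB97M-V/def2-TZVP//B3LYP-D3(BJ)/def2-SVP in the gas phase that comes to 13.8 kcal/mol. The blind forecast of 18.0 kcal/mol for the barrier in electronic energy above the reactant at its lowest located minimum at ωB97M-V/def2-TZVP//B3LYP-D3(BJ)/def2-SVP in the gas phase came out 4.2 kcal/mol too high.

From where do I count? One molecule reacts here. The path has a starting point of its own, and counting from there gives a barrier in electronic energy above the minimum at the reactant end of the path at ωB97M-V/def2-TZVP//B3LYP-D3(BJ)/def2-SVP in the gas phase that comes to 13.8 kcal/mol.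

Next I vary the level. Keeping the structures of the saddle point and of the minima on both sides as B3LYP-D3(BJ)/def2-SVP gave them, the barrier in electronic energy above the reactant at its lowest located minimum in the gas phase is 15.5 kcal/mol at B3LYP-D3(BJ)/def2-SVP, 16.2 kcal/mol at B3LYP/6-31G(d), 13.4 kcal/mol at M06-2X/6-311+G(d,p), 12.6 kcal/mol at PBE0-D3(BJ)/def2-TZVP and 13.8 kcal/mol at ωB97M-V/def2-TZVP.

I take the shifts one at a time. I begin with the oldest pairing on my list: going from B3LYP-D3(BJ)/def2-SVP to B3LYP/6-31G(d)//B3LYP-D3(BJ)/def2-SVP, in electronic energy in the gas phase, moves the barrier, counted from the reactant at its lowest located minimum, by 0.7 kcal/mol, which counts as about the same. Then, going from B3LYP-D3(BJ)/def2-SVP to M06-2X/6-311+G(d,p)//B3LYP-D3(BJ)/def2-SVP, in electronic energy in the gas phase, lowers the barrier, counted from the reactant at its lowest located minimum, by 2.1 kcal/mol. The third shift completes the set: going from B3LYP-D3(BJ)/def2-SVP to PBE0-D3(BJ)/def2-TZVP//B3LYP-D3(BJ)/def2-SVP, in electronic energy in the gas phase, lowers the barrier, counted from the reactant at its lowest located minimum, by 2.9 kcal/mol.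

Last comes the surrounding medium. Going from the gas phase to a conductor-like polarizable continuum model of acetonitrile at B3LYP-D3(BJ)/def2-SVP, in electronic energy, moves the barrier, counted from the reactant at its lowest located minimum, by 0.2 kcal/mol, which counts as about the same, and going from the gas phase to the SMD (solvation model based on density) continuum model of acetonitrile at B3LYP-D3(BJ)/def2-SVP, in electronic energy, moves the barrier, counted from the reactant at its lowest located minimum, by 0.3 kcal/mol, which counts as about the same. I switch the solvent. Going from the gas phase to a conductor-like polarizable continuum model of toluene at B3LYP-D3(BJ)/def2-SVP, in electronic energy, moves the barrier, counted from the reactant at its lowest located minimum, by 0.1 kcal/mol, which counts as about the same, and going from the gas phase to the SMD (solvation model based on density) continuum model of toluene at B3LYP-D3(BJ)/def2-SVP, in electronic energy, moves the barrier, counted from the reactant at its lowest located minimum, by 0.3 kcal/mol, which counts as about the same.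

Where does the step lead? I note a 2.5 kcal/mol reaction energy in electronic energy between the minima at the two ends of the path at B3LYP-D3(BJ)/def2-SVP in the gas phase. The step also has a 1.3 kcal/mol reaction energy in electronic energy between the minima at the two ends of the path at ωB97M-V/def2-TZVP//B3LYP-D3(BJ)/def2-SVP in the gas phase. It comes with a 1.3 kcal/mol reaction energy in electronic energy between the separate, relaxed molecules of the two sides at ωB97M-V/def2-TZVP//B3LYP-D3(BJ)/def2-SVP in the gas phase. The blind forecast of 4.0 kcal/mol for the reaction energy in electronic energy between the separate, relaxed molecules of the two sides at ωB97M-V/def2-TZVP//B3LYP-D3(BJ)/def2-SVP in the gas phase came out 2.7 kcal/mol too high.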